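In `s1c2c([nH]c1=O)SC[C@@H]([CH:1]=[O:5])[C@H]2c1ccc(cc1)OC.[OH:2][C:10]([C@H]1[N:7]([C:11]2CCOC[CH:3]=2)CCC1)=O>>[C:10]([C@@H]1CCC/[N+:7]1=[C:11]1\[C@@H:3](COCC1)[C@@H:1]([C@H]1[C@@H](c2ccc(cc2)OC)c2c([nH]c(=O)s2)SC1)[OH:5])(=O)[O-:2]` the aldehyde group of the substrate, C1 and O5, sits on a ring carbon beside the carbon that bears the methoxyphenyl group. In the pyranone proline enamine, C3 is double-bonded to C11, and C11 carries N7. That double bond lies in a six-membered ring with one oxygen atom. N7 belongs to the proline unit, whose carboxylic acid group, C10 with O2 and H2, stands on the ring carbon next to N7. Between the two sides the C1-C3 bond forms, H2-O2 breaks and O5-H2 forms. C11-C3 drops to a single bond, N7-C11 turns into a double bond and C1-O5 becomes single. In the product N7 bears a positive formal charge, O2 bears a negative one, and O5 is the oxygen of a hydroxyl group on C1.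

As drawn, the step is an addition of a proline enamine to an aldehyde.

The forecaster pictured one compact cyclic step in which the acid would deliver its proton to the developing alkoxide. The forecaster argued that contacts between the acid and the carbonyl should stabilise the two partners as an assembly. It reasoned that charge separation would be costly but that close ion pairing should offset this. The forecaster expected the saddle point to lie above the separated molecules. For the overall step, the forecaster thought that trading a carbonyl double bond for a carbon-carbon single bond should be favourable. It argued that the iminium carboxylate would be poorly supported but that internal ion pairing should recover part of this penalty. The forecaster expected a downhill step.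

Gas-phase electronic energy is meant, measured from the isolated molecules, except where stated. A neural network potential named OrbMol v2 gave the energies and geometries.

The climb to the saddle point comes out as a 2.6 kcal/mol barrier above the separated molecules, in electronic energy. As for the height of that saddle point, the blind guess of 6.0 kcal/mol for the barrier in electronic energy above the isolated molecules was 3.4 kcal/mol too high. The barrier comes from one starting conformer.

Beside electronic energy stands free energy. The treatment of low modes after Grimme gives each vibration an entropy between that of a harmonic oscillator and that of a free rotor, the closer to the rotor the softer the vibration, while zero-point energy and enthalpy stay harmonic. Free energy (low modes after Grimme, at 298 K and 1 atm) instead of electronic energy raises the barrier counted from the separate molecules by 16.8 kcal/mol. The saddle point then has a 19.4 kcal/mol barrier above the separated molecules, in free energy.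

A barrier between two partners has a second zero, the minimum in which they are bound to each other. Counting from the partners' complex instead of the separate molecules adds 13.6 kcal/mol to the electronic barrier. In electronic energy this zero gives a 16.2 kcal/mol barrier above the two partners' complex, in electronic energy. In free energy the computation yields a 17.8 kcal/mol barrier above the complex of the two partners, in free energy.

What remains is the energy of the product side. This step has a reaction energy that comes to -11.2 kcal/mol between the isolated, relaxed molecules of both sides, in electronic energy. The blind forecast of -8.0 kcal/mol for the reaction energy in electronic energy between the isolated, relaxed molecules of the two sides came out 3.2 kcal/mol too high. The step also has a reaction energy that comes to 2.5 kcal/mol from one end of the path to the other (the zero here is the complex, not the separate molecules), in electronic energy. The potential approximates ωB97M-V in def2-TZVPD. The energy of the saddle point was lowered by three tenths of a kcal/mol, a shift fitted to DFT on steps of this kind.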